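In `Fc1cccc([CH:8]=[CH2:2])c1.C[C:1](=[O:10])[O:3][OH:9]>>Fc1cccc([C@@H:8]2[CH2:2][O:9]2)c1.C[C:1]([OH:10])=[O:3]` the bonds to make are C2-O9, C8-O9 and H9-O10, and the bonds to break are O9-H9 and O9-O3. As drawn, from left to right, this step is an epoxidation of an alkene by a peracid (the Prilezhaev reaction).

Note to self: take the alkene, `[CH2:2]=[CH:8]c1cccc(F)c1`, on its own. It is a styrene, a benzene ring with a vinyl group and, meta to that group, a fluorine. C8 is the vinyl carbon attached to the ring and has one hydrogen. C2 is the terminal methylene carbon and has two hydrogens. The fluorine and the ring carbons appear nowhere in the list of bond changes.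

The oxidant is peracetic acid, `C[C:1](=[O:10])[O:3][OH:9]`. Reading along the chain from the methyl group: the carbonyl carbon C1, double-bonded to O10 and single-bonded to O3, then O3 joined to O9, then H9 on O9. O9 is the terminal oxygen of the peroxide unit.

Now the changes, one molecule at a time. On the alkene side, C2-O9 and C8-O9 form, and C2-C8 drops to a single bond. On the peracid side, O9-H9 and O9-O3 both break, and H9-O10 forms. C1-O10 drops to a single bond, and O3-C1 rises to a double bond.

The epoxide `Fc1cccc([C@@H:8]2[CH2:2][O:9]2)c1` has a new three-membered ring of two carbons and one oxygen. In it, C8 bears the aryl group, one hydrogen and O9, and is drawn with a defined configuration, while C2 bears two hydrogens and O9. The other product, `C[C:1](=[O:3])[OH:10]`, is acetic acid, with O3 as its carbonyl oxygen and O10 as its hydroxyl oxygen.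

On geometries from B3LYP-D3(BJ)/def2-SVP throughout: electronic energies in the gas phase, with barriers from the separated molecules. At B3LYP/def2-SVP this step's barrier is 17.1 kcal/mol, at B3LYP-D3(BJ)/def2-SVP 12.9 kcal/mol: a move by -4.2 kcal/mol. In its class, 176 steps computed alike, the same change comes to -4.4 kcal/mol in the median and to between -5.4 kcal/mol and -3.5 kcal/mol in eight of ten: this step lies inside that span. What to allow for on a next step of this class computed alike: 1.0 kcal/mol around the barrier at B3LYP/def2-SVP with the class's median added, as in eight of ten or more of these steps. For this step too the sum came within the allowance: 12.7 kcal/mol, 0.2 kcal/mol from its barrier at B3LYP-D3(BJ)/def2-SVP; taken as it is, the barrier at B3LYP/def2-SVP misses that at B3LYP-D3(BJ)/def2-SVP by 4.2 kcal/mol; this step is one of the 176 steps counted.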